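Take the open chain on the left of this drawing, `C/[C:8](N)=[CH:3]/[C:7](C)=[C:2](\C)N>>C[C:8]1(N)[CH:3]=[C:7](C)[C:2]1(C)N`. Its two ends, C8 and C2, each carry an amino group and a methyl group. Next to C8 stands C3, which carries only a hydrogen; next to C2 stands C7, which carries a methyl group. C8 is double-bonded to C3, C2 is double-bonded to C7, and a single bond joins C3 to C7. Both amino groups sit directly on the two carbons that meet. On the right those ends are joined, and a four-membered ring has closed with the amino and methyl groups still in place on C8 and C2.

The bond changes can be read straight off the drawing: C2-C8 forms, C2-C7 drops to a single bond, C7-C3 rises to a double bond, and C8-C3 drops to a single bond. At the saddle point the reacting atoms C2, C3, C7 and C8 form a ring of four atoms. That saddle point and the minima on either side of it were optimised at B3LYP-D3(BJ)/def2-SVP in the gas phase. The other two levels used here, B3LYP/def2-SVP and then ωB97M-V/def2-TZVP, are single points on those optimised structures.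

Before planning anything around this closure, I have two questions. How high is the barrier, and how far does that number differ from one level to another? And where does the ring product sit against the open chain?

For the energies that come next, unless something else is named, an energy here is an electronic energy at B3LYP-D3(BJ)/def2-SVP in the gas phase, and a barrier is counted from the minimum at the reactant end of the path. The calculation finds a 44.7 kcal/mol barrier in electronic energy above the minimum at the reactant end of the path at B3LYP-D3(BJ)/def2-SVP in the gas phase for the closure. The first single point returns a 46.1 kcal/mol barrier in electronic energy above the minimum at the reactant end of the path at B3LYP/def2-SVP//B3LYP-D3(BJ)/def2-SVP in the gas phase for the same closure. With the second single point, the closure stands at a 46.4 kcal/mol barrier in electronic energy above the minimum at the reactant end of the path at ωB97M-V/def2-TZVP//B3LYP-D3(BJ)/def2-SVP in the gas phase.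

Now the ring product against the open chain. For this closure the calculation has a reaction energy of 18.5 kcal/mol in electronic energy between the minima at the two ends of the path at B3LYP-D3(BJ)/def2-SVP in the gas phase. The first single point comes to a reaction energy of 19.5 kcal/mol in electronic energy between the minima at the two ends of the path at B3LYP/def2-SVP//B3LYP-D3(BJ)/def2-SVP in the gas phase. The second single point comes to a reaction energy of 13.5 kcal/mol in electronic energy between the minima at the two ends of the path at ωB97M-V/def2-TZVP//B3LYP-D3(BJ)/def2-SVP in the gas phase.

Last come the differences for the barrier, taken in the same order. Set against B3LYP-D3(BJ)/def2-SVP, B3LYP/def2-SVP//B3LYP-D3(BJ)/def2-SVP raises the barrier, counted from the minimum at the reactant end of the path, by 1.4 kcal/mol, both in electronic energy in the gas phase. Next in the order, set against B3LYP-D3(BJ)/def2-SVP, ωB97M-V/def2-TZVP//B3LYP-D3(BJ)/def2-SVP raises the barrier, counted from the minimum at the reactant end of the path, by 1.7 kcal/mol, both in electronic energy in the gas phase.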